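`C[C@H](c1ccc(Cl)cc1)[CH:2]=[O+:9][BH3-:5]`

Bond H5-C2 has to be made and bond B5-H5 has to be broken in `C[C@H](c1ccc(Cl)cc1)[CH:2]=[O+:9][BH3-:5]>>C[C@H](c1ccc(Cl)cc1)[CH2:2][O:9][BH2:5]`. As drawn, from left to right, this step is a hydride shift from boron to carbon in the Lewis adduct of a borane and a carbonyl compound.

What is the molecule on the left? It is an aldehyde whose carbonyl oxygen, O9, is bonded to a borane. B5 carries three hydrogens, H5 among them, and bears a formal negative charge. O9 bears a formal positive charge and is joined to C2 by a double bond.

What sits at C2 on that side? C2 carries one hydrogen and a stereogenic carbon. That carbon bears a methyl group, a hydrogen and a para-chlorophenyl ring, with the chlorine opposite the point of attachment.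

What is the molecule on the right? It is an alkoxyborane with no formal charges. C2 is a methylene carbon here, with the former H5 as one of its two hydrogens. B5 carries the two remaining hydrogens.

What becomes of the carbonyl bond? C2-O9 drops to a single bond. On the product side, O9 has single bonds to C2 and to B5.

The two levels differ in how the energy is computed, not in the structures: the geometries are those of B3LYP-D3(BJ)/def2-SVP; the comparison is of electronic energies in the gas phase; each reaction energy is taken between the reactant and the product, each at its lowest located minimum.

For this step the calculation gives a reaction energy of -38.0 kcal/mol at B3LYP-D3(BJ)/def2-SVP and of -36.9 kcal/mol at B3LYP-D3(BJ)/def2-TZVP, a shift of +1.1 kcal/mol.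

Over 253 counted steps of this class, the median shift is +1.1 kcal/mol and eight of ten fall between +0.3 kcal/mol and +1.5 kcal/mol; this step, one of those counted, lies inside that span.

For a further step in this class, the class's rule gives that step's reaction energy at B3LYP-D3(BJ)/def2-TZVP as the one at B3LYP-D3(BJ)/def2-SVP plus 1.1 kcal/mol; 0.8 kcal/mol is the margin, as far as that span reaches from the median; what the margin covers is the shift's spread among the counted steps, not the error of either level.

Worked on this step, -38.0 kcal/mol plus 1.1 kcal/mol makes -36.9 kcal/mol: the value at B3LYP-D3(BJ)/def2-TZVP, to the tenth.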